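`COC(=O)C[N+:5]([B-:9](F)(F)[CH2:7][CH:6]=[CH2:4])=[CH2:8]>>COC(=O)C[N:5]([B:9](F)F)[CH2:8][CH2:4][CH:6]=[CH2:7]`

`C[N+:5]([B-:9](F)(F)[CH2:7][CH:6]=[CH2:4])=[CH2:8]>>C[N:5]([B:9](F)F)[CH2:8][CH2:4][CH:6]=[CH2:7]`

Taken from left to right as drawn, each of the two reactions is a transfer of the allyl group from boron to the imine carbon within the adduct of an allylborane with an imine, over a ring of six, giving an aminoborane.

The (methoxycarbonyl)methyl member carries a (methoxycarbonyl)methyl group on N5 at the position where the methyl member carries a methyl group. On the left-hand side of each reaction stands one molecule. Its N5 bears a formal positive charge and a double bond to the methylene carbon C8. N5 is bonded to B9, which bears a formal negative charge and the allyl chain of C7, C6 and C4, with C7 on boron and a double bond between C6 and C4. On the right-hand side stands one neutral molecule, in which N5 and B9 bear no formal charge and a chain of four carbons, C8, C4, C6 and C7, ends in a double bond between C6 and C7. The right-hand side has the new bond C4-C8, and C7-B9 is lost. C6-C7 rises to a double bond, while C4-C6 and N5-C8 each drop to a single bond. On both sides the changed group is bonded directly to N5, an atom whose bonds change, and stands next to C8 and B9. In the (methoxycarbonyl)methyl member, a methylene carbon links N5 to the ester group, whose carbonyl carbon lies two bonds from N5.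

Gas phase and electronic energy are common to the four reaction energies; a reaction energy is, for both members, the difference between the reactant and the product, each at its lowest located minimum, left-hand side subtracted from right-hand side; a difference of 1.0 kcal/mol or less is too close to call; above that, the lower reaction energy is the more negative or less positive one; the four numbers rest on the structures optimised at B3LYP-D3(BJ)/def2-SVP.

At B3LYP-D3(BJ)/def2-SVP the (methoxycarbonyl)methyl member shows a reaction energy of -26.1 kcal/mol, the methyl member one of -24.7 kcal/mol; the two differ by 1.4 kcal/mol, with the (methoxycarbonyl)methyl member the lower.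

Taken at ωB97M-V/def2-TZVP, the reaction energy is -27.6 kcal/mol in the (methoxycarbonyl)methyl member's case and -25.5 kcal/mol in the methyl member's: a difference of 2.1 kcal/mol, and the (methoxycarbonyl)methyl member lies lower.

On paper, the methyl member's reaction forwards and the (methoxycarbonyl)methyl member's backwards add up to an exchange, whose energy is the methyl member's reaction energy less the (methoxycarbonyl)methyl member's.

On going from B3LYP-D3(BJ)/def2-SVP to ωB97M-V/def2-TZVP the reaction energy of the (methoxycarbonyl)methyl member shifts by -1.5 kcal/mol, the one of the methyl member by -0.8 kcal/mol; with its sign, the difference is +1.4 kcal/mol before and +2.1 kcal/mol after the change, 0.7 kcal/mol apart.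

Within the class (182 counted pairs from 134 reactions), a pair's difference changes by a median of 0.6 kcal/mol, against 0.6 kcal/mol for a reaction energy alone, both as sizes; in eight pairs out of ten the change is 1.0 kcal/mol or less; a lower member is named at B3LYP-D3(BJ)/def2-SVP in 102 pairs; at ωB97M-V/def2-TZVP that member stays lower in 89, gives way in none, and the call is too close in 13; this pair was itself counted for the class.

Given a further pair from this class, estimate the difference at ωB97M-V/def2-TZVP by the one at B3LYP-D3(BJ)/def2-SVP; eight times out of ten the two lie within 1.0 kcal/mol; the ranking is kept in 89 of 102 ranked pairs; for a single reaction energy the median shift, 0.6 kcal/mol, is not above the 0.6 kcal/mol by which a difference changes; the counts compare one setting with the other and give no verdict on either level.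

Held against that rule, this pair's difference changes by 0.7 kcal/mol, within the rule's 1.0 kcal/mol; at B3LYP-D3(BJ)/def2-SVP as at ωB97M-V/def2-TZVP, the lower reaction energy belongs to the (methoxycarbonyl)methyl member.

How often such an estimate holds was counted on some computed cases of the class; for further cases it may hold less often.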